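On seeing the structures, the forecaster thought of a methyl group that would shift from one ring atom to its neighbour. What can be read off the drawing without any calculation? The reactant `Oc1[nH]c[c-:3][n+:6]1[CH3:2]` is a five-membered ring in which N6 carries a formal positive charge and the methyl carbon C2, while the neighbouring ring carbon C3 carries a formal negative charge. The product `Oc1[nH]c[c:3]([CH3:2])[n:6]1` has neither formal charge. C2-N6 breaks and C2-C3 forms, and the three reacting atoms make a ring of three at the transition state.

The forecaster reasoned that the loss of the charge separation should place the product well below the reactant. It reasoned further that a methyl group bridging C3 and N6 would be only partly bonded to each, so that the shift should be sluggish despite the energy released. The forecaster judged that the hydroxyl group and the other ring nitrogen would change the barrier only mildly. Because the product was expected to lie so low, the forecaster concluded that the transition state should look like the reactant, with C2-N6 expected to be stretched only moderately and C2-C3 expected to be the longer of the two. The forecaster therefore expected an early transition state.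

What has to be known before any of this can be weighed? To begin with, where the methyl carbon sits. The calculation gives C2-N6 at 1.44 Å in the reactant as the data set optimised it. The geometry of the saddle point has lengths of 1.80 Å for C2-N6 and 1.96 Å for C2-C3 at the transition state. For the other side the calculation gives C2-C3 at 1.49 Å in the product as the data set optimised it. Is the saddle point a true one? The frequency analysis gives a single imaginary frequency of 844i cm-1.

Lengths alone do not say how much bonding there is, and a second measure is needed: bond orders are Wiberg bond orders in the IAO basis and charges are IAO charges, at B3LYP-D3(BJ)/def2-SVP on the data set's geometries. By that measure the calculation finds C2-N6 with a bond order of 0.50 at the transition state and C2-C3 with a bond order of 0.45. On how far each has changed: C2-N6 has made 50% of its change in bond order, and C2-C3 has made 43% of its change in bond order. On the pair as a whole: on average the two forming and breaking bonds stand at 47% of their change in bond order.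

What do the charges say about the formal signs in the drawing? In the reactant the calculation gives a charge of -0.38 e on C3 in the reactant as the data set optimised it and a charge of -0.08 e on N6. At the transition state it gives a charge of -0.24 e on C3 at the transition state and a charge of -0.30 e on N6.

Now the heights, and with them a convention: energies are given in electronic energy at ωB97X-D3/def2-TZVP in the gas phase, unless something else is named, and a barrier is counted from the reactant as the data set optimised it. The data set of Grambow, Pattanaik and Green reports no path followed down from this saddle point; it checked that the motion of the imaginary mode fits the bonds that change; the energies at ωB97X-D3/def2-TZVP are the set's, and the bond orders, the charges and any energy named at B3LYP-D3(BJ)/def2-SVP are ours, on the set's geometries. The data set lists this step in the opposite direction: the side told here as the reactant is the one that it lists as the product, and the barrier told here is counted from the data set's own energies of the saddle point and of that side. How high is the saddle point? The calculation gives a barrier of 61.2 kcal/mol in electronic energy at ωB97X-D3/def2-TZVP in the gas phase (above the reactant as the data set optimised it). How do the two sides compare? The calculation gives a -59.6 kcal/mol reaction energy in electronic energy at ωB97X-D3/def2-TZVP in the gas phase (between the two sides as the data set optimised them). For the way back the calculation gives a reverse barrier in electronic energy at ωB97X-D3/def2-TZVP in the gas phase (above the product as the data set optimised it) that comes to 120.8 kcal/mol.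

The verdicts can now be taken item by item. On the breaking bond: the blind forecast of 1.90 Å for C2-N6 at the transition state came out 0.10 Å too long, which counts as a hit. On the forming bond: the forecast of 2.10 Å for C2-C3 came out 0.14 Å too long, which counts as a hit. On the position of the transition state: the blind forecast that the transition state would be early does not hold: the transition state is central. On the barrier: the blind forecast of 32.0 kcal/mol for the barrier in electronic energy at ωB97X-D3/def2-TZVP in the gas phase (above the reactant as the data set optimised it) came out 29.2 kcal/mol too low.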